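One bond has to break in `COC(=O)c1ccc([C:3](=[O:2])[CH2:7][C:5](=[O:1])[O-:9])cc1>>COC(=O)c1ccc([C:3]([O-:2])=[CH2:7])cc1.[C:5](=[O:1])=[O:9]`: C5-C7. As drawn, C7-C3 rises to a double bond, C3-O2 drops to a single bond and O9-C5 rises to a double bond. No new bond joins atoms that were apart in the reactant. The molecule comes apart into carbon dioxide, built from C5, O1 and O9, and a fragment holding C3, C7 and O2, and the formal negative charge moves from O9 to O2.

In this 4-(methoxycarbonyl)phenyl member, the ester group stands across the ring from the carbon bonded to C3. The second member, `[O:1]=[C:5]([O-:9])[CH2:7][C:3](=[O:2])c1ccncc1`, carries a 4-pyridyl group in that place, with its ring nitrogen across the ring from the carbon bonded to C3. The chain from C3 through C7 to C5, with O1, O2 and O9, is drawn alike in both.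

The varied group sits on C3, next to C7, which loses its bond to C5. It stands on neither end of C5-C7. C3 itself holds C7-C3 and C3-O2, the two bonds redrawn at that end of the molecule. Does a change at C3 reach the barrier, and in which direction? Does it alter how far C5-C7 has gone at the saddle point? And where does each step end?

For the energies, one convention applies: unless something else is named, an energy here is an electronic energy at ωB97M-V/def2-TZVP on geometries from B3LYP-D3(BJ)/ma-def2-SVP (with p functions on hydrogen) in a conductor-like polarizable continuum model of water and a barrier is counted from the reactant at its lowest located minimum; the geometries were optimised in that medium too. In the calculation, going from the 4-pyridyl member to the 4-(methoxycarbonyl)phenyl member raises the barrier in electronic energy above the reactant at its lowest located minimum at ωB97M-V/def2-TZVP//B3LYP-D3(BJ)/ma-def2-SVP (with p functions on hydrogen) in a conductor-like polarizable continuum model of water by 1.1 kcal/mol, from 21.7 kcal/mol to 22.8 kcal/mol.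

Next comes the transition state of each member, and the bond to take up is the one that breaks. The bond orders are of Wiberg's kind, in the IAO basis, at B3LYP-D3(BJ)/ma-def2-SVP (with p functions on hydrogen). How far has C5-C7 gone in each member at the saddle point? The share of its change in bond order that C5-C7 has made at the transition state of the 4-pyridyl member, 82%, and that at the transition state of the 4-(methoxycarbonyl)phenyl member, 83%, are about the same. Placed on the path as a whole, the transition state is late in both members.

Both steps end in carbon dioxide and the fragment holding C3, C7 and O2, with the varied group still on C3. For the step as a whole, the reaction energy in electronic energy between the separate, relaxed molecules of the two sides at ωB97M-V/def2-TZVP//B3LYP-D3(BJ)/ma-def2-SVP (with p functions on hydrogen) in a conductor-like polarizable continuum model of water for the 4-pyridyl member, 20.7 kcal/mol, is lower than that for the 4-(methoxycarbonyl)phenyl member, 22.2 kcal/mol.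

The pair of barriers also stands on the method behind the geometries, where the barrier in electronic energy above the reactant at its lowest located minimum at B3LYP-D3(BJ)/ma-def2-SVP (with p functions on hydrogen) in a conductor-like polarizable continuum model of water for the 4-(methoxycarbonyl)phenyl member, 22.9 kcal/mol, is higher than that for the 4-pyridyl member, 21.5 kcal/mol.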